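I start from the drawing. The reaction in front of me is `C=C/[CH:1]=[N+:4](\C)[CH2-:3].C[C:5]#[C:2]C(F)(F)F>>C=C[C@@H:1]1[N:4](C)[CH2:3][C:2](C(F)(F)F)=[C:5]1C`. The first partner is the azomethine ylide `C=C/[CH:1]=[N+:4](/[CH2-:3])C`. C1 carries a vinyl group, C3 is a bare methylene end, and N4 between them carries a methyl group. The second partner is an alkyne with a methyl group on C5. On C2 it carries either a trifluoromethyl group, as in `C[C:5]#[C:2]C(F)(F)F`, or an ethyl group, as in `C[C:5]#[C:2]CC`. Two bonds form, C1-C5 and C3-C2, and a ring of five atoms closes. The varied group sits directly on C2, an atom that gains a bond. Everything else in the two reactions is the same.

What would a forecaster make of this from the structures alone? The forecaster reasoned that the barrier would depend on the empty orbital of the alkyne and the filled orbital of the ylide. It reasoned that an ethyl group would leave a poor partner for the ylide. It reasoned that a trifluoromethyl group would pull the empty orbital down toward the filled one. The forecaster expected the trifluoromethyl member to have the lower barrier and guessed a size for the gap.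

Unless something else is named, barriers are counted from the separated molecules and given in electronic energy, in the gas phase, at ωB97M-V/def2-TZVP//B3LYP-D3(BJ)/def2-SVP. On the order of the two barriers, the blind forecast that the trifluoromethyl member would have the lower barrier holds: the barrier in electronic energy above the separated molecules at ωB97M-V/def2-TZVP//B3LYP-D3(BJ)/def2-SVP in the gas phase for the ethyl member, 3.0 kcal/mol, is higher than that for the trifluoromethyl member, -4.7 kcal/mol. On the size of the gap, the blind forecast of 4.0 kcal/mol for the gap by which the trifluoromethyl member would lie below the other, both barriers taken in electronic energy above the separated molecules at ωB97M-V/def2-TZVP//B3LYP-D3(BJ)/def2-SVP in the gas phase, came out 3.7 kcal/mol too small. Going from member to member, the barrier in electronic energy above the separated molecules at ωB97M-V/def2-TZVP//B3LYP-D3(BJ)/def2-SVP in the gas phase of the ethyl member lies 7.7 kcal/mol above that of the trifluoromethyl member.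

I turn to the transition states, one member at a time. By bond order is meant the Wiberg bond order in the IAO basis, by charge the IAO charge, at B3LYP-D3(BJ)/def2-SVP. The reacting atoms form a ring of five atoms there in both members. The varied group stands on C2. The bond to ask about next is C3-C2, with C1-C5 as its counterpart. At the transition state of the trifluoromethyl member, C3-C2 and C1-C5 are about equally far along. How far have they come in each member? The mean share of their change in bond order that the two forming bonds have made at the transition state of the ethyl member, 22%, is larger than that at the transition state of the trifluoromethyl member, 15%. The transition state is early in both members.

Now the charge on the atom with the group. The charge on C2 at the transition state of the trifluoromethyl member, -0.17 e, is more negative than that at the transition state of the ethyl member, -0.09 e. I move across the old triple bond to C5, which carries the methyl group. The charge on C5 at the transition state of the ethyl member, -0.09 e, is more negative than that at the transition state of the trifluoromethyl member, -0.01 e. I set aside what stays put. The two members are about the same in the charge on C1, the charge on C3 and the synchronicity, all at the transition state. Where does the step end? The reaction energy in electronic energy between the separate, relaxed molecules of the two sides at ωB97M-V/def2-TZVP//B3LYP-D3(BJ)/def2-SVP in the gas phase for the ethyl member, -81.5 kcal/mol, is higher than that for the trifluoromethyl member, -87.7 kcal/mol.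

And the barrier beside the charge on C5?

In this pair the lower barrier in electronic energy above the separated molecules at ωB97M-V/def2-TZVP//B3LYP-D3(BJ)/def2-SVP in the gas phase goes with the less negative charge on C5 at the transition state.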